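Across `N#C[C:7]1=[C:1](C#N)[C@H:6]2[CH2:5][CH2:8][C@@H:4]1[CH:9]=[C:11]2c1ccccn1>>N#C[c:7]1[c:1](C#N)[cH:6][c:11](-c2ccccn2)[cH:9][cH:4]1.[CH2:5]=[CH2:8]`, the bonds that have to break are C6-C5 and C4-C8, and C8-C5 rises to a double bond. The step drawn here, read from left to right, is a retro-Diels-Alder loss of an alkene from a bicyclooctadiene to an arene. The reactant has two bridgehead carbons, C4 and C6, each bearing one hydrogen, and three bridges of two carbons run between them. One bridge is the pair C7 and C1, joined by a double bond: C7 is bonded to C4, C1 is bonded to C6, and each of the two carbons carries a cyano group. Another bridge is the pair C9 and C11, also joined by a double bond: C9 is bonded to C4 and bears a hydrogen, while C11 is bonded to C6 and bears a pyridyl group, attached through the ring carbon next to the pyridine nitrogen. The remaining bridge is the saturated pair C5 and C8, two methylene carbons, with C5 bonded to C6 and C8 bonded to C4. The pyridine ring and the two cyano groups hold none of the bonds that change. C6-C1, C6-C11, C7-C4 and C4-C9 are single bonds in the reactant, and each gains double-bond character. C1-C7 and C9-C11 are the double bonds of the reactant, and in the product both are bonds of a ring. The saturated bridge leaves as ethene. What is new in the other product is a six-membered benzene ring of C4, C6, C7, C1, C9 and C11, carrying cyano groups on the neighbouring carbons C7 and C1, the pyridyl group on C11, para to C7, and hydrogen on C4, C6 and C9. Both barriers are electronic energies in the gas phase, counted from the reactant at its lowest located minimum, on geometries from B3LYP-D3(BJ)/def2-SVP. Between B3LYP-D3(BJ)/def2-SVP and B3LYP-D3(BJ)/def2-TZVP this step's barrier moves by -2.7 kcal/mol: from 30.6 kcal/mol to 27.9 kcal/mol. In its class, 78 steps computed alike, the same change comes to -2.5 kcal/mol in the median and to between -2.8 kcal/mol and -2.1 kcal/mol in eight of ten: this step lies inside that span. What to allow for on a next step of this class computed alike: 0.4 kcal/mol around the barrier at B3LYP-D3(BJ)/def2-SVP with the class's median added, as in eight of ten or more of these steps. On this step itself 30.6 kcal/mol with the median added gives 28.1 kcal/mol, 0.2 kcal/mol from the 27.9 kcal/mol at B3LYP-D3(BJ)/def2-TZVP: within that allowance. B3LYP-D3(BJ)/def2-TZVP puts this step's barrier too low: on the same geometries ωB97M-V/def2-TZVP gives 36.3 kcal/mol.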